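Which bonds must be made and broken in `N#CC[C:8]#[N+:4][S-:2].COC(=O)[C:3](SC)=[CH2:1]>>COC(=O)[C@@:3]1(SC)[C:8](CC#N)=[N:4][S:2][CH2:1]1`, and what stands at the reacting atoms? As drawn, from left to right, this step is a 1,3-dipolar cycloaddition of a nitrile sulfide to an alkene. C8-C3 and S2-C1 are the two new bonds. No link between two atoms is lost outright. C3-C1 drops to a single bond, and C8-N4, drawn triple on the left, is drawn double on the right. The nitrile sulfide is a chain of three reacting atoms, C8, N4 and S2, with a formal positive charge on N4 and a formal negative charge on S2. A cyanomethyl group stands on C8. The alkene partner is an acrylate, the methyl ester of an acrylic acid with a methylsulfanyl group on its inner alkene carbon: C1 is the terminal methylene carbon, and C3 bears both the methylsulfanyl group and the ester group. The product is a neutral five-membered ring of C3, C8, N4, S2 and C1, with no formal charges and with its sulfur and nitrogen adjacent. In this ring C3 is a stereocentre, drawn as a single enantiomer, with four different substituents. By reaction energy is meant the difference between the separate, relaxed molecules of the two sides; the comparison is of electronic energies in the gas phase; one set of geometries, optimised at B3LYP-D3(BJ)/def2-SVP, serves both levels. This step's reaction energy is -50.9 kcal/mol at M06-2X/def2-TZVP and -57.1 kcal/mol at ωB97M-V/def2-TZVP, a shift of -6.2 kcal/mol. Among the 792 steps counted for this class, the shift has a median of -6.0 kcal/mol, eight of ten from -6.6 kcal/mol to -5.3 kcal/mol; this step, one of those counted, lies inside that span. Given a further step of the class, its reaction energy at M06-2X/def2-TZVP less 6.0 kcal/mol stands for the one at ωB97M-V/def2-TZVP; 0.7 kcal/mol is the margin, as far as that span reaches from the median; it is the shift's spread that the margin measures: how near either level comes to the true value is another matter. This step by the rule: -50.9 kcal/mol less 6.0 kcal/mol comes to -56.9 kcal/mol; at ωB97M-V/def2-TZVP the calculation gives -57.1 kcal/mol, a gap of 0.2 kcal/mol, inside the margin.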